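`CC(=O)OC[C:4]1=[CH:8][C@H:6](C)[S:7](=O)(=O)[CH2:2]1>>CC(=O)OC[C:4](/[CH:8]=[CH:6]/C)=[CH2:2].O=[S:7]=O`

`C[C@H:6]1[CH:8]=[C:4](c2ccco2)[CH2:2][S:7]1(=O)=O>>C/[CH:6]=[CH:8]/[C:4](c1ccco1)=[CH2:2].O=[S:7]=O`

The two reactions shown share their class: either one, taken from left to right as drawn, is a cheletropic loss of sulfur dioxide from a 3-sulfolene to a diene.

One change separates the two structures: the group on C4, an acetoxymethyl group in the acetoxymethyl member and a 2-furyl group in the 2-furyl member. Left-hand side, each member: one molecule, a five-membered ring of C2, C4, C8, C6 and S7, with a double bond between C4 and C8 and two oxygens on S7. Right-hand side, each member: two molecules, sulfur dioxide around S7 and an open-chain diene running C2, C4, C8, C6. The bond changes are the same in both reactions. C6-S7 and C2-S7 break, so S7 leaves the carbon chain and the ring is gone. C4-C2 rises to a double bond, C6-C8 rises to a double bond, and C8-C4 drops to a single bond. C6 is a stereocentre on the left-hand side and a doubly bonded carbon on the right-hand side. The changed group sits on C4 on each side, so it stands on an atom whose bonds change. The acetoxymethyl group is attached through its methylene carbon, the 2-furyl group through a ring carbon. C4 has no bond to S7; its neighbour C2 has one on the left-hand side.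

Either member's reaction energy is a difference between the separate, relaxed molecules of the two sides: right-hand side less left-hand side; reactants and products keep their gas-phase structures, and the solvent model is applied to these in a single-point calculation; neither the kind of energy nor the level changes: each number is an electronic reaction energy at B3LYP-D3(BJ)/def2-SVP; two reaction energies within 1.0 kcal/mol of each other are too close to call; otherwise the more negative one is named as the lower.

In the gas phase, 8.8 kcal/mol is computed as the reaction energy of the acetoxymethyl member, 12.0 kcal/mol as that of the 2-furyl member: the acetoxymethyl member is lower in reaction energy by 3.2 kcal/mol.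

In a conductor-like polarizable continuum model of toluene the acetoxymethyl member shows a reaction energy of 10.6 kcal/mol, the 2-furyl member one of 13.7 kcal/mol; the two differ by 3.1 kcal/mol, with the acetoxymethyl member the lower.

The difference, the 2-furyl member's reaction energy less the acetoxymethyl member's, is itself a reaction energy: that of a formal exchange, the 2-furyl member's reaction run forwards and the acetoxymethyl member's run backwards.

Between the gas phase and the conductor-like model of toluene the shifts in reaction energy are +1.8 kcal/mol for the acetoxymethyl member, +1.7 kcal/mol for the 2-furyl member; the difference reads +3.2 kcal/mol in the gas phase and +3.1 kcal/mol in the conductor-like model of toluene and so changes by 0.1 kcal/mol.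

For 365 pairs from 285 reactions of the class, signs aside, the median is 1.7 kcal/mol for a reaction energy's shift and 0.2 kcal/mol for a difference's change, and 0.5 kcal/mol bounds the change in eight pairs out of ten; ranking is possible in the gas phase for 269 pairs: in the conductor-like model of toluene the ranking comes out the same in 262, opposite in none, too close to call in 7; this pair was itself counted.

If the pair is a new one of this class, estimate the difference in the conductor-like model of toluene by the one in the gas phase; eight times out of ten the two lie within 0.5 kcal/mol; in 262 of the 269 ranked pairs the lower member stays the same; for a single reaction energy the median shift is 1.7 kcal/mol, two times the difference's 0.2 kcal/mol or more; the counts compare one setting with the other and give no verdict on the continuum model.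

The rule, applied to this pair, misses by 0.1 kcal/mol, within the 0.5 kcal/mol allowed; and the acetoxymethyl member keeps the lower reaction energy from the gas phase to the conductor-like model of toluene.

How often such an estimate holds was counted on some computed cases of the class; for further cases it may hold less often.

On the same geometries the more reliable ωB97M-V/def2-TZVP gives gas-phase reaction energies of +17.7 kcal/mol for the acetoxymethyl member and +20.1 kcal/mol for the 2-furyl member.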